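Student: Can you take me through this step atom by atom, from the two molecules to the ring?

Tutor: Gladly, and we start with the groups at the reacting atoms. The ylide `C/[N+:4]([CH2-:1])=[CH:9]\C#N` has a methyl group on N4 and a cyano group on C9, which also bears one hydrogen, while C1 is a methylene end. The alkene `CO[C:7](C)=[CH2:5]` has a methoxy group and a methyl group on C7, and C5 is its methylene end. The product is `CO[C@@:7]1(C)[CH2:1][N:4](C)[C@H:9](C#N)[CH2:5]1`.

The step drawn here, read from left to right, is a 1,3-dipolar cycloaddition of an azomethine ylide to an alkene.

In the ylide, N4 carries the positive formal charge and C1 the negative one. On the product side there are two new bonds: C9-C5 forms, and C1-C7 forms. No pair of atoms loses its link altogether. C5-C7 drops to a single bond, and the double bond drawn between the nitrogen and the cyano-bearing carbon is single in the product. The ring runs from C7 through C1, N4, C9 and C5 back to C7. This ring has five members, four of them carbon and one nitrogen. N4 is now neutral, with three carbon neighbours, and C1 and C5 are ring methylene groups. C7 and C9 are drawn as stereocentres.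

The comparison is of electronic energies in the gas phase; only the level of the energy changes: the geometries are those of B3LYP-D3(BJ)/def2-SVP; reaction energies are differences between the separate, relaxed molecules of the two sides. For this step the calculation gives a reaction energy of -42.4 kcal/mol at B3LYP/def2-SVP and of -51.0 kcal/mol at B3LYP-D3(BJ)/def2-SVP: a shift of -8.6 kcal/mol. For this class (449 counted steps), the median shift is -8.0 kcal/mol and eight of ten fall between -9.3 kcal/mol and -6.5 kcal/mol; among those counted, this step lies inside that span. For a further step of this class, the reaction energy at B3LYP-D3(BJ)/def2-SVP is estimated as the one at B3LYP/def2-SVP less 8.0 kcal/mol, with a margin of 1.5 kcal/mol, that span's farthest reach from its median; the margin tells how well the one level can stand in for the other in this class, not how accurate either is. Applied to this step, the rule turns -42.4 kcal/mol into -50.4 kcal/mol (less 8.0 kcal/mol), against -51.0 kcal/mol at B3LYP-D3(BJ)/def2-SVP; 0.6 kcal/mol apart, inside the margin. For steps of this kind the more reliable ωB97M-V/def2-TZVP puts the reaction energy about 7 kcal/mol lower than B3LYP-D3(BJ)/def2-SVP does, which would make it about -58 kcal/mol for this step.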